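`[c:9]1(-[n:10]2[c:4]([CH2:2]C)nc[cH:11]2)[c:8](cc2nc(O)c(nc2[cH:7]1)O)[N+:1]([O-])=[O:5]`

The groups at the moving bond N10-C9 come first, in `[c:9]1(-[n:10]2[c:4]([CH2:2]C)nc[cH:11]2)[c:8](cc2nc(O)c(nc2[cH:7]1)O)[N+:1]([O-])=[O:5]`. Around N10-C9, C8 bears a nitro group, C7 bears a hydrogen, C4 bears a methylene carbon and C11 bears a hydrogen. That methylene carbon belongs to an ethyl group on the imidazole ring, and the ring joins through N10 to C9 of a benzene ring, which is fused to a pyrazine ring bearing hydroxy groups. H2 sits on the methylene carbon, H7 on C7 and H11 on C11, while N1 is the nitrogen of the nitro group and O5 is an oxygen on it. Behind the energies and structures stands OrbMol v2, a neural network potential. The drawing leaves several questions open. How far must the ring planes travel, and which edge of the molecule comes under the tightest contact at the top? Does the bond N10-C9 stretch, does the angle at N10 open, and what does the nitro group do meanwhile? How large is the barrier, and do start and end differ in energy, given that they are drawn alike? The step is the passage of two joined aromatic rings through one plane. In the flat form C4 lines up with C7, and C11 with C8. The shape at the three points answers the first questions. The angle between the two ring planes reads 1° at the top, against about 65° at the outset and about 80° at the finish. The dihedral angle C4-N10-C9-C8 measures -179° at the top. At the top, where C4 meets C7, H2···H7 is down to 1.82 Å. On the edge where C11 faces C8, the closest contact at the top is H11···N1 at 2.17 Å. At the outset N10-C9 is 1.41 Å, at the top 1.42 Å, at the finish 1.42 Å. At the outset the angle C4-N10-C9 is 127°, at the top 129°, at the finish 127°. A turn about C8-N1 comes with the motion. The energies answer the rest. The scale is gas-phase electronic energy, from the starting minimum, where nothing else is named. The passage costs a 12.1 kcal/mol barrier in electronic energy. One initial conformer lies behind the barrier. Thermal terms then give 13.0 kcal/mol as the free energy of activation at 298 K (low modes treated after Grimme). The potential imitates ωB97M-V/def2-TZVPD. The end minus the start comes to 0.5 kcal/mol in electronic energy, and the two count as level. In free energy at 298 K the end lies at 0.1 kcal/mol against the start. Only this passage was computed, not the one that brings C4 past C8.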